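Read as drawn, `C1CC1/[CH:9]=[CH:2]\[O:4][CH2:6][CH:1]=[CH2:7]` is an ether. O4 joins two carbon chains. On one side it holds C2, which is doubly bonded to C9, and C9 carries a cyclopropyl ring. On the other side it holds the methylene C6, which is followed by C1 and the terminal methylene C7, with a double bond between C1 and C7.

What has to change to reach `C1CC1[C@@H:9]([CH2:7][CH:1]=[CH2:6])[CH:2]=[O:4]`? In the product C9 is bonded to C7, so C9-C7 forms. O4 has let go of C6, so O4-C6 breaks. C2-O4 rises to a double bond and gives the aldehyde group. C6-C1 rises to a double bond, too. C9-C2 drops to a single bond, and C1-C7 drops to a single bond. The cyclopropyl ring is the same on both sides, and C9 has become a stereocentre.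

Which shape do the reacting atoms take at the saddle point? C9, C2, O4, C6, C1 and C7 form a ring of six atoms there, and the optimised structure has it as a boat. This geometry, like those of the minima on both sides, was found at B3LYP-D3(BJ)/def2-SVP in the gas phase.

How high is the barrier, and how does its value depend on the level that is asked? A convention comes before any energy: barriers are counted from the reactant at its lowest located minimum; unless something else is named they are given in electronic energy, in the gas phase, at B3LYP-D3(BJ)/def2-SVP.

What does a single point with the same functional name, another basis set and no dispersion term do? The answer of the calculation is that in electronic energy in the gas phase, the change from B3LYP-D3(BJ)/def2-SVP to B3LYP/6-31G(d)//B3LYP-D3(BJ)/def2-SVP raises the barrier, counted from the reactant at its lowest located minimum, by 1.7 kcal/mol.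

What of the two levels built on the next functional? With the Pople basis set, in electronic energy in the gas phase, the change from B3LYP-D3(BJ)/def2-SVP to M06-2X/6-311+G(d,p)//B3LYP-D3(BJ)/def2-SVP raises the barrier, counted from the reactant at its lowest located minimum, by 6.9 kcal/mol. With the triple-zeta basis set, in electronic energy in the gas phase, the change from B3LYP-D3(BJ)/def2-SVP to M06-2X/def2-TZVP//B3LYP-D3(BJ)/def2-SVP raises the barrier, counted from the reactant at its lowest located minimum, by 8.0 kcal/mol.

Two range-separated levels remain. For one of them, in electronic energy in the gas phase, the change from B3LYP-D3(BJ)/def2-SVP to ωB97M-V/def2-TZVP//B3LYP-D3(BJ)/def2-SVP raises the barrier, counted from the reactant at its lowest located minimum, by 6.9 kcal/mol. For the other, in electronic energy in the gas phase, the change from B3LYP-D3(BJ)/def2-SVP to ωB97X-D/6-311+G(d,p)//B3LYP-D3(BJ)/def2-SVP raises the barrier, counted from the reactant at its lowest located minimum, by 5.1 kcal/mol.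

Which barriers stand behind these shifts? To set them side by side: on the geometries optimised at B3LYP-D3(BJ)/def2-SVP, the saddle point's and those of the minima on both sides, the barrier in electronic energy above the reactant at its lowest located minimum in the gas phase comes to 29.8 kcal/mol at B3LYP-D3(BJ)/def2-SVP, 31.6 kcal/mol at B3LYP/6-31G(d), 36.7 kcal/mol at M06-2X/6-311+G(d,p), 37.9 kcal/mol at M06-2X/def2-TZVP, 36.7 kcal/mol at ωB97M-V/def2-TZVP and 35.0 kcal/mol at ωB97X-D/6-311+G(d,p).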